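On seeing `O=[C:2]([N:8]=[N+:3]=[N-:4])[c:9]1cccc(Cc2ccccc2)c1>>[N:4]#[N:3].O=[C:2]=[N:8][c:9]1cccc(Cc2ccccc2)c1`, the forecaster thought that dinitrogen would leave N8 while the aryl carbon C9 slid from C2 onto N8. As drawn, from left to right, this step is a Curtius rearrangement. A sceptic has to ask three things of that picture: how high the climb to the saddle point is, how long C9-C2 and C9-N8 are there, and where the saddle point stands along the path.

On the climb, the forecaster reasoned that the azide's N8-N3 bond would be fairly strong. It argued that the migrating aryl would have to pass through a bridged arrangement spanning C2, N8 and C9. It judged that the benzyl substituent in the meta position would contribute almost nothing electronically, and it assumed that the distal ring would be too remote to take part. It concluded that the barrier should be that of an unactivated aroyl azide. On the geometry, the forecaster expected C9-C2 to be stretched beyond a normal aryl-carbonyl bond, and it expected C9-N8 to be partly formed. It pictured N8-N3 as largely broken. It concluded that one bond largely broken, one largely intact and one partly formed would make the transition state central.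

Energies come next, and a sceptic wants their terms stated. The level is ωB97M-V/def2-TZVP//B3LYP-D3(BJ)/def2-SVP in the gas phase and the energies are given in electronic energy with zero-point energy, unless something else is named; a barrier is counted from the reactant at its lowest located minimum. The step as a whole comes with a reaction energy of -55.9 kcal/mol in electronic energy with zero-point energy between the separate, relaxed molecules of the two sides at ωB97M-V/def2-TZVP//B3LYP-D3(BJ)/def2-SVP in the gas phase. And the height of the climb itself? The calculation gives a barrier in electronic energy with zero-point energy above the reactant at its lowest located minimum at ωB97M-V/def2-TZVP//B3LYP-D3(BJ)/def2-SVP in the gas phase that comes to 28.5 kcal/mol. The blind forecast of 27.0 kcal/mol for the barrier in electronic energy with zero-point energy above the reactant at its lowest located minimum at ωB97M-V/def2-TZVP//B3LYP-D3(BJ)/def2-SVP in the gas phase was 1.5 kcal/mol too low, which counts as a hit.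

Next, the bond that must break at the carbonyl carbon. The path opens with a C9-C2 distance of 1.48 Å at the reactant end of the path, and the saddle point has a C9-C2 distance of 1.56 Å at the transition state. The forecast of 1.80 Å for C9-C2 was 0.24 Å too long.

How long is the new bond at the same point? The path ends with a C9-N8 distance of 1.39 Å at the product end of the path, and the saddle point has a C9-N8 distance of 2.12 Å at the transition state. The forecast of 1.95 Å for C9-N8 was 0.17 Å too short. The remaining bond, the one to the departing dinitrogen, shows an N8-N3 distance of 1.24 Å at the reactant end of the path and then an N8-N3 distance of 1.76 Å at the transition state.

Where does the saddle point stand, then? That takes a measure common to all three bonds. By bond order is meant the Wiberg bond order in the IAO basis, by charge the IAO charge, at B3LYP-D3(BJ)/def2-SVP. The optimised structure carries a bond order of 0.18 for C9-N8 at the transition state, a bond order of 0.80 for C9-C2 and a bond order of 0.52 for N8-N3. Beside them stand a bond order of 1.40 for C2-N8 and a bond order of 2.85 for N3-N4. Then the charge on the nitrogen bound to N8: the path has N3 with a charge of 0.36 e at the reactant end of the path and N3 with a charge of 0.15 e at the transition state.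

How far has each bond come? N8-N3 has covered 64% of the way to its product bond order. C9-N8 has covered 16% of the way to its product bond order, and C9-C2 has covered 21% of the way to its product bond order. One figure for the three bonds remains. On average the three forming and breaking bonds stand at 34% of their change in bond order. The blind forecast that the transition state would be central does not hold: this is an early transition state.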